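Question: in the step `[CH2:1]=[S+:3][O-:2].CO/[CH:9]=[CH:8]/C=O>>CO[C@@H:9]1[O:2][S:3][CH2:1][C@H:8]1C=O`, which bonds change, and how high is the barrier from one calculation to the next?

At the saddle point the reacting atoms form a ring of five atoms, C1, S3, O2, C9 and C8, and the transition state is endo, with the formyl group s-cis to the reacting C8-C9 double bond. Two partners supply that ring. One partner, `[CH2:1]=[S+:3][O-:2]`, brings a chain of three atoms: the methylene carbon C1, doubly bonded to S3, and O2, singly bonded to S3. As drawn, S3 bears a positive formal charge and O2 a negative one, and C1 and O2 are the two ends of the chain. The other partner, `CO/[CH:9]=[CH:8]/C=O`, brings the two carbons of its double bond, across which its two groups stand trans. C9 carries the methoxy group and C8 carries the formyl group.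

The product `CO[C@@H:9]1[O:2][S:3][CH2:1][C@H:8]1C=O` tells how the ends meet. C1 is bonded to C8 there, and O2 is bonded to C9. So two bonds form in this step, C1-C8 and O2-C9, and each end of the chain is joined to one carbon of the double bond. C1-S3 drops to a single bond, and C8-C9 drops to a single bond. S3-O2 is drawn as a single bond on both sides of the arrow. The formal charges on S3 and O2 are gone in the product, which is neutral as drawn. Its ring holds five atoms, in the sequence O2, S3, C1, C8, C9. C9 now carries two oxygens, O2 and the oxygen of the methoxy group, and C8 carries the formyl group as a side chain, its carbon-oxygen double bond untouched. Both C8 and C9 are stereocentres as drawn.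

Energies are electronic, at B3LYP-D3(BJ)/def2-SVP; the barrier is counted from the complex of the two partners; each number in a solvent rests on single points at the gas-phase geometries and is set against the gas phase; 0.5 kcal/mol or less counts as about the same. For this step the calculation gives a barrier of 12.7 kcal/mol in the gas phase. In the conductor-like model acetonitrile lowers the barrier by 0.8 kcal/mol and toluene lowers it by 0.4 kcal/mol: the second counts as about the same as in the gas phase. In SMD acetonitrile lowers the barrier by 1.6 kcal/mol and toluene lowers it by 1.1 kcal/mol. For acetonitrile SMD leaves the barrier 0.8 kcal/mol below the conductor-like model's, the larger of the two gaps between the models. The charges are IAO charges.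

The labelled atoms are C1, S3 and O2 of the chain and C8 and C9 of the double bond; at them C1-C8 and O2-C9 form, and C1-S3 and C8-C9 each drop to a single bond. Signs aside, the labelled atoms bear 0.44 e less charge at the transition state than at the reactant end of the path. Of every 100 steps computed alike whose labelled atoms bear over 0.10 e less charge, signs aside, at the transition state, acetonitrile in the conductor-like model lowers the barrier in 31, leaves it about the same in 35 and raises it in 34: this step is one of the 31 with the lower barrier; in SMD acetonitrile lowers this step's barrier.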